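In the diazo compound `COC(=O)[CH:7]=[N+:6]=[N-:9]`, C7 bears one hydrogen and the ester group and is bonded to N6, and N9 ends the chain. In the alkyne `C[C:5]#[C:1]C1CCC1`, C5 bears a methyl group and C1 a cyclobutyl group. The step as drawn is `COC(=O)[CH:7]=[N+:6]=[N-:9].C[C:5]#[C:1]C1CCC1>>COC(=O)[C@@H:7]1[N:6]=[N:9][C:1](C2CCC2)=[C:5]1C`. The step drawn here, read from left to right, is a 1,3-dipolar cycloaddition of a diazo compound to an alkyne. Two bonds form, C7-C5 and N9-C1. C7-N6 drops to a single bond, and C5-C1 goes from a triple to a double bond as drawn. The product `COC(=O)[C@@H:7]1[N:6]=[N:9][C:1](C2CCC2)=[C:5]1C` holds a five-membered ring, with the ester group on C7, the methyl group on C5 and the cyclobutyl group on C1.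

The forecaster reasoned that a simple dialkyl alkyne would give only a moderate orbital match with the ester-stabilized dipole. It reasoned that the barrier would come mainly from the lost linear geometry of the alkyne and the bending of the dipole. It expected some further cost from bringing the cyclobutyl group alongside the terminal nitrogen. The forecaster expected a strongly downhill step, with two new sigma bonds and a cyclic azo unit in place of an alkyne pi bond and the dipolar bonding.

The level is ωB97M-V/def2-TZVP//B3LYP-D3(BJ)/def2-SVP in the gas phase, the energies are given in electronic energy and a barrier is counted from the separated molecules, unless something else is named. For the saddle point, the calculation finds a barrier of 20.8 kcal/mol in electronic energy above the separated molecules at ωB97M-V/def2-TZVP//B3LYP-D3(BJ)/def2-SVP in the gas phase. Concerning the barrier, the blind forecast of 25.0 kcal/mol for the barrier in electronic energy above the separated molecules at ωB97M-V/def2-TZVP//B3LYP-D3(BJ)/def2-SVP in the gas phase lies 4.2 kcal/mol over the calculated value.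

With zero-point energy, the same saddle point has a barrier of 21.8 kcal/mol in electronic energy with zero-point energy above the separated molecules at ωB97M-V/def2-TZVP//B3LYP-D3(BJ)/def2-SVP in the gas phase. Going from electronic energy to electronic energy with zero-point energy at B3LYP-D3(BJ)/def2-SVP in the gas phase moves the barrier, counted from the separated molecules, by 1.0 kcal/mol: the two values count as about the same. Enthalpy brings a barrier of 21.3 kcal/mol in enthalpy above the separated molecules at ωB97M-V/def2-TZVP//B3LYP-D3(BJ)/def2-SVP in the gas phase. Going from electronic energy to enthalpy at B3LYP-D3(BJ)/def2-SVP in the gas phase moves the barrier, counted from the separated molecules, by 0.5 kcal/mol: the two values count as about the same. Free energy opens a new scale: the harmonic treatment yields a barrier of 34.9 kcal/mol in free energy (harmonic, 1 atm) above the separated molecules at ωB97M-V/def2-TZVP//B3LYP-D3(BJ)/def2-SVP in the gas phase. Going from electronic energy to free energy (harmonic, 1 atm) at B3LYP-D3(BJ)/def2-SVP in the gas phase raises the barrier, counted from the separated molecules, by 14.1 kcal/mol. Treating the low modes after Grimme yields a barrier of 35.7 kcal/mol in free energy (low modes after Grimme, 1 atm) above the separated molecules at ωB97M-V/def2-TZVP//B3LYP-D3(BJ)/def2-SVP in the gas phase. Going from electronic energy to free energy (low modes after Grimme, 1 atm) at B3LYP-D3(BJ)/def2-SVP in the gas phase raises the barrier, counted from the separated molecules, by 14.9 kcal/mol. For a dissolved species, the standard state of a free energy is the unit molar concentration, not a fixed gas pressure. On that footing the two treatments give a barrier of 33.0 kcal/mol in free energy (harmonic, 1 M) above the separated molecules at ωB97M-V/def2-TZVP//B3LYP-D3(BJ)/def2-SVP in the gas phase and a barrier of 33.8 kcal/mol in free energy (low modes after Grimme, 1 M) above the separated molecules at ωB97M-V/def2-TZVP//B3LYP-D3(BJ)/def2-SVP in the gas phase.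

The geometries now stay fixed while the method changes. The barrier in electronic energy above the separated molecules in the gas phase, always with the saddle point and the minima on both sides as optimised at B3LYP-D3(BJ)/def2-SVP, comes to 16.6 kcal/mol at B3LYP-D3(BJ)/def2-SVP, 23.2 kcal/mol at B3LYP/6-31G(d), 16.3 kcal/mol at PBE0-D3(BJ)/def2-SVP and 20.8 kcal/mol at ωB97M-V/def2-TZVP. Against the geometry's own level, going from B3LYP-D3(BJ)/def2-SVP to B3LYP/6-31G(d)//B3LYP-D3(BJ)/def2-SVP, in electronic energy in the gas phase, raises the barrier, counted from the separated molecules, by 6.6 kcal/mol. Against the same reference, going from B3LYP-D3(BJ)/def2-SVP to PBE0-D3(BJ)/def2-SVP//B3LYP-D3(BJ)/def2-SVP, in electronic energy in the gas phase, moves the barrier, counted from the separated molecules, by 0.3 kcal/mol: the two values count as about the same.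

The step leads on to its product. The path has a reaction energy of -40.6 kcal/mol in electronic energy between the minima at the two ends of the path at ωB97M-V/def2-TZVP//B3LYP-D3(BJ)/def2-SVP in the gas phase. The path also has a reaction energy of -34.7 kcal/mol in electronic energy between the minima at the two ends of the path at B3LYP-D3(BJ)/def2-SVP in the gas phase. The step has a reaction energy of -48.9 kcal/mol in electronic energy between the separate, relaxed molecules of the two sides at ωB97M-V/def2-TZVP//B3LYP-D3(BJ)/def2-SVP in the gas phase. The blind forecast of -38.0 kcal/mol for the reaction energy in electronic energy between the separate, relaxed molecules of the two sides at ωB97M-V/def2-TZVP//B3LYP-D3(BJ)/def2-SVP in the gas phase lies 10.9 kcal/mol over the calculated value.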